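How does the reaction `CC(C)c1ccc[c:6]([C:7](=O)[N:9]=[N+:4]=[N-:1])c1>>CC(C)c1ccc[c:6]([N:9]=[C:7]=O)c1.[N:4]#[N:1]` run from its reactant end to its product end: where does the transition state lie, how high is the barrier, and do the bonds change together or one after the other?

The answer starts from the reactant as drawn, `CC(C)c1ccc[c:6]([C:7](=O)[N:9]=[N+:4]=[N-:1])c1`. Its core is a benzene ring of six carbon atoms with two substituents, an isopropyl group and a carbonyl azide group, and one ring carbon stands between the two ring atoms that carry them. The ring atom on the azide side is C6. C6 is bonded to the carbonyl carbon C7, C7 holds the oxygen and is bonded to N9, N9 is bonded to N4, and N4 is bonded to the terminal N1. In this chain of three nitrogen atoms, N4 carries a positive formal charge and N1 a negative one. No bond of the isopropyl group changes.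

The products as drawn are `CC(C)c1ccc[c:6]([N:9]=[C:7]=O)c1`, in which N9 is bonded to the ring at C6 and to C7 of the isocyanate group, and dinitrogen, `[N:4]#[N:1]`, made of N4 and N1. Setting the two sides against each other gives the list of changes. C6-N9 forms. C6-C7 breaks, and N9-N4 breaks. C7-N9 rises to a double bond, and N4-N1 goes from the double bond drawn in the azide to the triple bond of dinitrogen. That makes one new bond, two broken bonds and two bonds whose order changes. The ring carbon C6 thus exchanges its partner C7 for N9.

The step drawn here, read from left to right, is a Curtius rearrangement.

Three of the five bonds are the ones to follow along the path: C6-N9, C6-C7 and N9-N4. Bond orders are Wiberg bond orders in the IAO basis. Unless something else is named, an energy here is an electronic energy at B3LYP-D3(BJ)/def2-SVP in the gas phase, and a barrier is counted from the minimum at the reactant end of the path.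

Start with the distance between C6 and N9, two atoms that are apart in the reactant as drawn, and with the two bonds that have to go. In the calculation, 1% into the stretch of the path in which the bonds change, the electronic energy at B3LYP-D3(BJ)/def2-SVP in the gas phase stands at 16.8 kcal/mol above the minimum at the reactant end of the path; C6-N9 is 2.36 Å long (bond order 0.02), C6-C7 is 1.52 Å long (0.94), N9-N4 is 1.34 Å long (1.33).

Now turn to the saddle point of the path. Where does it stand? The transition state comes at 22% of the stretch of the path in which the bonds change. Judged by how far the bond changes have come, the transition state is early.

How high is this saddle point? The calculation finds a barrier in electronic energy above the minimum at the reactant end of the path at B3LYP-D3(BJ)/def2-SVP in the gas phase that comes to 40.9 kcal/mol. Beside it stands a barrier in electronic energy above the minimum at the reactant end of the path at ωB97M-V/def2-TZVP//B3LYP-D3(BJ)/def2-SVP in the gas phase that comes to 31.8 kcal/mol.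

Which of the three bonds has moved on at the saddle point? At the transition state, N9-N4 is further along than C6-N9, and N9-N4 is further along than C6-C7 at the transition state.

The same three distances deserve a look once more, just across the saddle point, with attention on the contact between C6 and N9 and on the link between N9 and N4. Next on the path, 24% into the stretch of the path in which the bonds change, the electronic energy at B3LYP-D3(BJ)/def2-SVP in the gas phase stands at 40.6 kcal/mol above the minimum at the reactant end of the path; C6-N9 is 2.09 Å long (bond order 0.22), C6-C7 is 1.56 Å long (0.78), N9-N4 is 1.81 Å long (0.44).

At 24% of that stretch the path is not yet at its end: the energy there lies 87.5 kcal/mol above the minimum at the product end of the path. The whole step has a reaction energy of -46.9 kcal/mol in electronic energy between the minima at the two ends of the path at B3LYP-D3(BJ)/def2-SVP in the gas phase.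

Do the bonds change together or one after the other? Along the path the bonds change in one stage, and along the path C6-N9 lags behind N9-N4. Along the path N9-N4 changes before C6-C7. On the three bonds one by one, N9-N4 reaches half of its change at 16% of the stretch of the path in which the bonds change; C6-N9 reaches half of its change at 43% of that stretch; C6-C7 reaches half of its change at 44% of that stretch. B3LYP-D3(BJ)/def2-SVP puts this step's reaction energy too high: on the same geometries ωB97M-V/def2-TZVP gives -54.9 kcal/mol.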